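Methoxy member: `C1CC1[C:7]#[N+:4][O-:5].CO/[CH:1]=[CH:9]/C=O>>CO[C@H:1]1[O:5][N:4]=[C:7](C2CC2)[C@@H:9]1C=O`

Ethyl member: `C1CC1[C:7]#[N+:4][O-:5].CC/[CH:1]=[CH:9]/C=O>>CC[C@H:1]1[O:5][N:4]=[C:7](C2CC2)[C@@H:9]1C=O`

One class holds both reactions shown: taken from left to right as drawn, either one is a 1,3-dipolar cycloaddition of a nitrile oxide to an alkene.

Same in both reactions: one partner on the left is the cyclopropyl nitrile oxide, a chain of C7, N4 and O5 with the cyclopropyl ring on C7, a triple bond C7-N4, a positive charge on N4 and a negative charge on O5. The other left-hand partner is an open-chain alkene with the double bond C9-C1 and an aldehyde group on C9. The right-hand side is one molecule with a five-membered ring, running O5, N4, C7, C9, C1 and closing back to O5, and it carries no formal charges. New on the right are C7-C9 and O5-C1, the two bonds that form. C9-C1 drops to a single bond, and C7-N4 is drawn as a double bond on the right. No bond is gone outright. The one changed group is on C1: a methoxy group, joined through its oxygen, in the methoxy member; an ethyl group, joined through its methylene carbon, in the ethyl member. On both sides it sits directly on C1, an atom whose bonds change, and on the right C1 is the ring carbon bonded to O5.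

Neither kind of energy has structures of its own: structures and harmonic frequencies are those of B3LYP-D3(BJ)/def2-SVP; the level B3LYP-D3(BJ)/def2-SVP and the gas phase are common to the four reaction energies; which member has the lower, that is the more negative, reaction energy is said only for differences above 1.0 kcal/mol; for both members the reaction energy is taken between the separate, relaxed molecules of the two sides, right-hand side less left-hand side; a molecule's zero-point-corrected energy takes in, beside the electronic energy, the energy that its harmonic vibrations keep at absolute zero.

In electronic energy the methoxy member shows a reaction energy of -37.7 kcal/mol, the ethyl member one of -38.9 kcal/mol; the ethyl member's reaction energy is the lower of the two, by 1.2 kcal/mol.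

The methoxy member has a reaction energy of -34.6 kcal/mol in the zero-point-corrected energy, the ethyl member one of -35.4 kcal/mol: too close to call, the difference being 0.8 kcal/mol.

The ethyl member's reaction energy less the methoxy member's equals the energy of an exchange on paper, in which the ethyl member's reaction runs forwards and the methoxy member's backwards.

On going from electronic energy to the zero-point-corrected energy the reaction energy of the methoxy member shifts by +3.1 kcal/mol, the one of the ethyl member by +3.5 kcal/mol; the difference between the two changes by 0.4 kcal/mol, from -1.2 kcal/mol to -0.8 kcal/mol.

Within the class (865 counted pairs from 961 reactions), this change of the kind of energy shifts a reaction energy by 3.8 kcal/mol and the difference within a pair by 0.3 kcal/mol, median sizes; in eight pairs out of ten the difference changes by at most 0.6 kcal/mol; of 624 pairs with a lower member in electronic energy, that member is still the lower in the zero-point-corrected energy in 595, the other one in none, and the call is too close in 29; that count includes this pair.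

For one more pair from the class, carry the difference in electronic energy over unchanged; eight times out of ten the difference in the zero-point-corrected energy lies within 0.6 kcal/mol of that; the ranking is kept in 595 of 624 ranked pairs; for a single reaction energy the median shift is 3.8 kcal/mol, two times the difference's 0.3 kcal/mol or more; what is measured is the change of the kind of energy, not the error of the harmonic treatment.

Held against that rule, this pair's difference changes by 0.4 kcal/mol, within the rule's 0.6 kcal/mol; the ranking that can be given in electronic energy, with the ethyl member lower, is too close to call in the zero-point-corrected energy.

How often such an estimate holds was counted on some computed cases of the class; for further cases it may hold less often.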